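I am looking at this step, `COc1cccc([C:6]2=[CH:8][CH2:1][S:2](=O)(=O)[C@@H:4]2C)c1>>COc1cccc(/[C:6]([CH:8]=[CH2:1])=[CH:4]\C)c1.O=[S:2]=O`: how high is its barrier, and what does its transition state look like?

The forecaster pictured a five-membered cyclic sulfone opening directly into a diene and a free sulfur dioxide molecule. Its forecast was made from the structures alone, with no number in hand. Let us read that drawing ourselves. The ring holds five atoms: C6, C8, C1, S2 and C4. C6 and C8 share the double bond, C1 is a methylene, C4 carries a methyl group, and C6 carries the methoxyphenyl ring. S2 bears two oxygens and is bonded to both C1 and C4. C1-S2 and C4-S2 break, C1-C8 and C6-C4 rise to double bonds, and C8-C6 drops to a single bond. As drawn, from left to right, this step is a cheletropic loss of sulfur dioxide from a 3-sulfolene to a diene.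

The forecaster judged the two breaking bonds unequal. It reasoned that C4 was a secondary carbon whose bond to sulfur would be the weaker and more polarizable one. It thought that the methyl group would stabilise the allylic character developing at that end. The forecaster expected C4-S2 to be stretched further than C1-S2 at the transition state, with neither bond gone. It reasoned from unsubstituted parents of this ring type for the height of the barrier, and it argued that the methyl on C4 and the aryl group on C6 would each shave a little off. The forecaster concluded that sulfur dioxide would still be bound at the saddle point, and it pictured a central transition state.

Now to the calculation, beginning where both bonds to sulfur are intact. The optimised structure has C1-S2 measuring 1.84 Å at the reactant end of the path and C4-S2 measuring 1.86 Å. Go on to the transition state, where the computed structure has C1-S2 measuring 2.38 Å at the transition state. The forecast of 2.30 Å for C1-S2 is 0.08 Å shorter than the calculated value and counts as a hit. The same structure has C4-S2 measuring 2.20 Å. The forecast of 2.50 Å for C4-S2 is 0.30 Å longer than the calculated value. Side by side, C1-S2 at the transition state, 2.38 Å, is longer than C4-S2, 2.20 Å. The blind forecast that C4-S2 would be stretched further than C1-S2 does not hold.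

You asked how high the climb is, and that needs a convention: the level is ωB97M-V/def2-TZVP//B3LYP-D3(BJ)/def2-SVP in the gas phase and the energies are given in electronic energy, unless something else is named; a barrier is counted from the minimum at the reactant end of the path. Across the levels, on the geometries optimised at B3LYP-D3(BJ)/def2-SVP, the saddle point's and those of the minima on both sides, the barrier in electronic energy above the minimum at the reactant end of the path in the gas phase comes to 20.0 kcal/mol at B3LYP-D3(BJ)/def2-SVP, 23.3 kcal/mol at B3LYP/6-31G(d), 30.1 kcal/mol at M06-2X/6-31G(d), 31.9 kcal/mol at PBE0-D3(BJ)/def2-TZVP and 33.0 kcal/mol at ωB97M-V/def2-TZVP. The blind forecast of 30.0 kcal/mol for the barrier in electronic energy above the minimum at the reactant end of the path at ωB97M-V/def2-TZVP//B3LYP-D3(BJ)/def2-SVP in the gas phase lies 3.0 kcal/mol under the calculated value.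

Take the medium next. Going from the gas phase to the SMD (solvation model based on density) continuum model of acetonitrile at B3LYP-D3(BJ)/def2-SVP, in electronic energy, raises the barrier, counted from the minimum at the reactant end of the path, by 1.5 kcal/mol. For the other solvent, going from the gas phase to the SMD (solvation model based on density) continuum model of toluene at B3LYP-D3(BJ)/def2-SVP, in electronic energy, moves the barrier, counted from the minimum at the reactant end of the path, by 0.8 kcal/mol, which counts as about the same. The whole step carries a 15.7 kcal/mol reaction energy in electronic energy between the minima at the two ends of the path at ωB97M-V/def2-TZVP//B3LYP-D3(BJ)/def2-SVP in the gas phase.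

That leaves your second question, the look of the transition state. Bond orders and charges speak to it, under one convention: by bond order is meant the Wiberg bond order in the IAO basis, by charge the IAO charge, at B3LYP-D3(BJ)/def2-SVP. For sulfur, compare 1.90 e on S2 at the reactant end of the path with 1.52 e on S2 at the transition state. For the methylene carbon, compare -0.44 e on C1 at the reactant end of the path with -0.32 e on C1 at the transition state. Among the bonds to sulfur, the structure shows C1-S2 with a bond order of 0.31 and C4-S2 with a bond order of 0.40. Along the carbon chain it has C1-C8 with a bond order of 1.41, C6-C4 with a bond order of 1.28 and C8-C6 with a bond order of 1.46. C1-S2 has covered 59% of the way to its product bond order, and C4-S2 has covered 48% of the way to its product bond order. On average the two breaking bonds stand at 53% of their change in bond order. The step also has a synchronicity of 0.90 at the transition state. The blind forecast that the transition state would be central holds: this is a central transition state.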